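The diene, `O=[N+]([O-])/[CH:8]=[CH:7]/[CH:6]=[CH2:1]`, carries its nitro group on C8, one terminus of a chain that runs through C7 and C6 to C1. The other terminus, C1, is a bare methylene end. The ketone, `C=CC(=O)[CH:4]=[CH2:3]`, offers a vinyl arm in which C4 stands directly on the carbonyl carbon and C3 is the methylene end. Its second vinyl arm bears no labels and stays as drawn in every product. Two of the four reacting termini thus bear a group, and two bear only hydrogen.

Two bonds must form, and the termini can be joined in two ways. In the meta connectivity, drawn as `O=[N+]([O-])/[CH:8]=[CH:7]/[CH:6]=[CH2:1].C=CC(=O)[CH:4]=[CH2:3]>>C=CC(=O)[C@@H:4]1[CH2:1][CH:6]=[CH:7][C@H:8]([N+](=O)[O-])[CH2:3]1`, C1-C4 and C8-C3 form. C3 then stands between the carbon bearing the nitro group and the carbon bearing the ketone. In the ortho connectivity, drawn as `O=[N+]([O-])/[CH:8]=[CH:7]/[CH:6]=[CH2:1].C=CC(=O)[CH:4]=[CH2:3]>>C=CC(=O)[C@H:4]1[C@@H:8]([N+](=O)[O-])[CH:7]=[CH:6][CH2:1][CH2:3]1`, C1-C3 and C8-C4 form, and the two substituted carbons become neighbours. Either way C6-C7 rises to a double bond, while C1-C6, C7-C8 and C3-C4 each drop to a single bond. Each connectivity comes in an endo and an exo form, which gives four paths from the same starting structures. At each transition state the reacting atoms form a ring of six atoms.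

The forecaster reasoned that the nitro group would polarise the diene and make C1 its most reactive site. It reasoned that the ketone would likewise make C3 the most reactive site of the vinyl arm. The forecaster judged that C1 with C3 would be the best-matched pairing, and that both bonds of the meta connectivity would be mismatched. Both ortho paths should therefore lie below both meta paths. For the ortho pair the forecaster expected that repulsion between the oxygen atoms of the two neighbouring groups would penalise the endo arrangement, placing the exo ortho path below the endo ortho path. For the meta pair the forecaster expected that the two groups would stand apart, and that the ketone carbonyl would interact with the diene in the endo arrangement, placing the endo meta path below the exo meta path.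

What follows is electronic energy at ωB97M-V/def2-TZVP on geometries from B3LYP-D3(BJ)/def2-SVP in the gas phase wherever nothing else is named, with each barrier counted from the separated molecules. The blind forecast that the barriers would rise in the order the exo ortho path, the endo ortho path, the endo meta path and the exo meta path does not hold: in rising order of the barrier in electronic energy above the separated molecules at ωB97M-V/def2-TZVP//B3LYP-D3(BJ)/def2-SVP in the gas phase: the endo ortho path, 13.1 kcal/mol; the endo meta path, 14.4 kcal/mol, and the exo ortho path, 14.9 kcal/mol, and the exo meta path, 15.3 kcal/mol, about the same.

The optimised saddle points can now be followed path by path, beginning with the meta connectivity. C1-C4 at the transition state of the endo meta path, 2.42 Å, is longer than C8-C3, 2.11 Å. Its exo counterpart carries the same pair of labels: C8-C3 at the transition state of the exo meta path, 2.12 Å, is shorter than C1-C4, 2.42 Å. The ortho connectivity brings the other pair of labels. C1-C3 at the transition state of the endo ortho path, 2.04 Å, is shorter than C8-C4, 2.55 Å, and C1-C3 at the transition state of the exo ortho path, 2.08 Å, is shorter than C8-C4, 2.50 Å.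

In the calculation the two endo paths differ in connectivity alone, and the barrier in electronic energy above the separated molecules at ωB97M-V/def2-TZVP//B3LYP-D3(BJ)/def2-SVP in the gas phase of the endo meta path lies 1.3 kcal/mol above that of the endo ortho path. The endo ortho path is favoured over the endo meta path, of the paths computed. Within the ortho connectivity the contrast is that of endo and exo: the barrier in electronic energy above the separated molecules at ωB97M-V/def2-TZVP//B3LYP-D3(BJ)/def2-SVP in the gas phase of the exo ortho path lies 1.8 kcal/mol above that of the endo ortho path. Across the two remaining corners of the fork, the barrier in electronic energy above the separated molecules at ωB97M-V/def2-TZVP//B3LYP-D3(BJ)/def2-SVP in the gas phase of the endo ortho path lies 2.2 kcal/mol below that of the exo meta path. The four members cover a range of 2.2 kcal/mol between the lowest and the highest value of the barrier in electronic energy above the separated molecules at ωB97M-V/def2-TZVP//B3LYP-D3(BJ)/def2-SVP in the gas phase in the series.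

The next question is how far the bonds have come at these saddle points, and here by bond order is meant the Wiberg bond order in the IAO basis, at B3LYP-D3(BJ)/def2-SVP. At the transition state of the endo ortho path, C1-C3 is further along than C8-C4, and C1-C3 is further along than C8-C4 at the transition state of the exo ortho path. Bond order also gives a view of the pair of new bonds: the two forming bonds have made 35% of their change in bond order on average at the transition state of the endo meta path, and the two forming bonds have made 33% of their change in bond order on average at the transition state of the endo ortho path. The exo paths come next: the two forming bonds have made 33% of their change in bond order on average at the transition state of the exo ortho path, and the two forming bonds have made 34% of their change in bond order on average at the transition state of the exo meta path. The transition state is early in all four paths. The synchronicity of the two bond formations is a further question. In rising order of the synchronicity at the transition state: the endo ortho path, 0.61; the exo ortho path, 0.70; the endo meta path, 0.79, and the exo meta path, 0.82, about the same.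

Beyond the saddle points stand the four products. In rising order of the reaction energy in electronic energy between the separate, relaxed molecules of the two sides at ωB97M-V/def2-TZVP//B3LYP-D3(BJ)/def2-SVP in the gas phase: the exo meta path, -49.9 kcal/mol; the exo ortho path, -48.8 kcal/mol; the endo ortho path, -46.8 kcal/mol, and the endo meta path, -46.7 kcal/mol, about the same.

The same four saddle points also have barriers from the geometry calculation itself. The endo ortho path comes to a barrier of 5.4 kcal/mol in electronic energy above the separated molecules at B3LYP-D3(BJ)/def2-SVP in the gas phase on the endo ortho path. The endo meta path has a barrier of 7.9 kcal/mol in electronic energy above the separated molecules at B3LYP-D3(BJ)/def2-SVP in the gas phase on the endo meta path. The exo ortho path shows a barrier of 7.3 kcal/mol in electronic energy above the separated molecules at B3LYP-D3(BJ)/def2-SVP in the gas phase on the exo ortho path. The exo meta path has a barrier of 8.9 kcal/mol in electronic energy above the separated molecules at B3LYP-D3(BJ)/def2-SVP in the gas phase on the exo meta path.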